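Which groups sit on the reacting atoms of `C[C@@H:1]1[O:4][O:2][O:7][C@@H:6]1C`? C1 and C6 each bear one methyl group and one hydrogen, and the two carbons are bonded to each other. O4 sits on C1, O7 sits on C6, and O2 links O4 to O7. The five-membered ring holds two carbons and three oxygens in a row.

What is drawn for this ring? `C[C@@H:1]1[O:4][O:2][O:7][C@@H:6]1C>>C[CH:1]=[O:4].C/[CH:6]=[O+:7]/[O-:2]`

As drawn, from left to right, this step is a cycloreversion of a primary ozonide to a carbonyl oxide and a carbonyl compound.

Which bonds change? C6-C1 breaks and O2-O4 breaks, and the ring opens into two molecules. C1-O4 rises to a double bond in the carbonyl compound `CC=O`. C6-O7 rises to a double bond in the carbonyl oxide `C/C=[O+]/[O-]`.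

Where do the formal charges stand? The reactant has none. In the carbonyl oxide, O7 carries the positive charge and the terminal O2 the negative one.

The geometries are those optimised in the gas phase, and a solvent model enters by single-point energies on them; barriers are told in electronic energy, at B3LYP-D3(BJ)/def2-SVP; a barrier is counted from the reactant at its lowest located minimum.

From the gas phase to a conductor-like polarizable continuum model of toluene this step's barrier goes from 15.4 kcal/mol to 13.6 kcal/mol; the shift with the change of medium is -1.8 kcal/mol.

With 32 steps of this class counted, the same change of medium shifts the barrier by -1.6 kcal/mol in the median, and by -1.8 kcal/mol to -1.2 kcal/mol in eight of ten; this step is one of the counted; it lies at the lower edge of that span.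

As for a further step of this class, the estimate of the barrier in the conductor-like model of toluene is the value in the gas phase less 1.6 kcal/mol, the margin being 0.4 kcal/mol, the span's greatest distance from the median; such a margin leaves the continuum model's own error aside.

Taking this step as the case, 15.4 kcal/mol less 1.6 kcal/mol is 13.8 kcal/mol; the calculation in the conductor-like model of toluene gives 13.6 kcal/mol, so that 0.2 kcal/mol lies between the two, inside the margin; the barrier in the gas phase, left as it is, lies 1.8 kcal/mol from the value computed in the conductor-like model of toluene.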